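`[H]/N=C/[CH:3](CC[C:6](C)=[O:2])[NH2:9]`

Six atoms make up the ring in which the bonds change at the saddle point: C3, H3, C6, O2, H9 and N9. The reactant `[H]/N=C/[CH:3](CC[C:6](C)=[O:2])[NH2:9]` carries on C3 both a hydrogen, H3, and an amino group whose nitrogen is N9; a chain of two methylene groups links C3 to the ketone carbon C6, which bears a methyl group and the oxygen O2. In the product `[H]/N=C/[C:3](CC[CH:6](C)[OH:2])=[N:9]\[H]` both hydrogens have changed places. C3-H3 breaks and C6-H3 forms, so that one hydrogen passes from carbon to carbon. N9-H9 breaks and O2-H9 forms, which takes the other hydrogen from nitrogen to oxygen. As drawn, C3-N9 rises to a double bond and C6-O2 drops to a single bond. The amine end thus becomes an imine next to the imine already present, and the ketone becomes a secondary alcohol; the whole change is written as `[H]/N=C/[CH:3](CC[C:6](C)=[O:2])[NH2:9]>>[H]/N=C/[C:3](CC[CH:6](C)[OH:2])=[N:9]\[H]`.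

The saddle point and the minima on both sides of it were optimised at B3LYP-D3(BJ)/def2-SVP in the gas phase, and every further level enters as a single point on those structures. What this case can show is limited to one question with two parts. How high is the barrier for this double hydrogen transfer at each of the levels applied? How many kcal/mol separate each of them from the level of the geometries?

A convention is needed before any energy is quoted: unless something else is named, an energy here is an electronic energy at B3LYP-D3(BJ)/def2-SVP in the gas phase, and a barrier is counted from the minimum at the reactant end of the path. For the barriers, on the geometries optimised at B3LYP-D3(BJ)/def2-SVP, the saddle point's and those of the minima on both sides, the barrier in electronic energy above the minimum at the reactant end of the path in the gas phase comes to 39.9 kcal/mol at B3LYP-D3(BJ)/def2-SVP, 41.5 kcal/mol at B3LYP/def2-SVP, 47.5 kcal/mol at M06-2X/def2-TZVP and 47.2 kcal/mol at ωB97M-V/def2-TZVP.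

The reaction energies form a separate matter. At the level of the geometries the calculation gives a 2.8 kcal/mol reaction energy in electronic energy between the minima at the two ends of the path at B3LYP-D3(BJ)/def2-SVP in the gas phase. Leaving out the dispersion correction yields a 3.6 kcal/mol reaction energy in electronic energy between the minima at the two ends of the path at B3LYP/def2-SVP//B3LYP-D3(BJ)/def2-SVP in the gas phase. The next single point returns a 2.8 kcal/mol reaction energy in electronic energy between the minima at the two ends of the path at M06-2X/def2-TZVP//B3LYP-D3(BJ)/def2-SVP in the gas phase, and the remaining one has a 4.2 kcal/mol reaction energy in electronic energy between the minima at the two ends of the path at ωB97M-V/def2-TZVP//B3LYP-D3(BJ)/def2-SVP in the gas phase.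

The shifts of the barrier against the level of the geometries are taken in the same order. For this saddle point, going from B3LYP-D3(BJ)/def2-SVP to B3LYP/def2-SVP//B3LYP-D3(BJ)/def2-SVP, in electronic energy in the gas phase, raises the barrier, counted from the minimum at the reactant end of the path, by 1.7 kcal/mol. Next, going from B3LYP-D3(BJ)/def2-SVP to M06-2X/def2-TZVP//B3LYP-D3(BJ)/def2-SVP, in electronic energy in the gas phase, raises the barrier, counted from the minimum at the reactant end of the path, by 7.6 kcal/mol. Finally, going from B3LYP-D3(BJ)/def2-SVP to ωB97M-V/def2-TZVP//B3LYP-D3(BJ)/def2-SVP, in electronic energy in the gas phase, raises the barrier, counted from the minimum at the reactant end of the path, by 7.3 kcal/mol.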